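Which bonds have to be made and broken in `[CH:1]#[N+:3][NH-:4].CC(C)[C:7](C)=[CH2:9]>>CC(C)[C@:7]1(C)[NH:4][N:3]=[CH:1][CH2:9]1`?

The step drawn here, read from left to right, is a 1,3-dipolar cycloaddition of a nitrile imine to an alkene.

Two bonds form, C1-C9 and N4-C7, and no bond breaks outright. C9-C7 drops to a single bond. C1-N3, drawn triple in `[CH:1]#[N+:3][NH-:4]`, is drawn double in the product. In that chain of three atoms, C1 carries one hydrogen, N3 the formal positive charge, and N4 one hydrogen and the formal negative charge. The alkene `[CH2:9]=[C:7](C)C(C)C` has C9 as its methylene end, and C7 bears a methyl group and an isopropyl group. The product `CC(C)[C@@:7]1(C)[CH2:9][CH:1]=[N:3][NH:4]1` is a five-membered ring running C7, N4, N3, C1, C9, with no formal charge as drawn, and C7 is a stereocentre.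

The zero of every barrier is the separated molecules; a solvent model enters by single points alone, on the geometries optimised in the gas phase; barriers are told in electronic energy, at B3LYP-D3(BJ)/def2-SVP. For this step a barrier of 4.5 kcal/mol in the gas phase stands beside one of 6.1 kcal/mol in a conductor-like polarizable continuum model of toluene, and the shift is +1.6 kcal/mol. Taking the 217 counted steps of the class together, the median shift of the barrier is +1.2 kcal/mol; eight of ten lie between +0.8 kcal/mol and +1.7 kcal/mol; this step, itself counted, lies within that span. Where a further step of this class comes in, add 1.2 kcal/mol to its barrier in the gas phase to estimate the one in the conductor-like model of toluene; the margin on that is 0.5 kcal/mol (so far does the span reach from its median); such a margin leaves the continuum model's own error aside. Worked through for this step, 4.5 kcal/mol plus 1.2 kcal/mol equals 5.7 kcal/mol, and the calculation in the conductor-like model of toluene has 6.1 kcal/mol, and that leaves 0.4 kcal/mol, inside the margin; without the 1.2 kcal/mol of the rule the gap is 1.6 kcal/mol.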